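`C[CH:2]([OH:4])[NH:5][C:9](=O)O`

What happens to the atoms in this step, and how far apart do its two barriers stand?

Start with the ring: at the saddle point the reacting atoms C2, O4, C9 and N5 form a ring of four atoms, and the reaction they belong to is drawn as `C[CH:2]([OH:4])[NH:5][C:9](=O)O>>[H]/[N:5]=[CH:2]/C.O=[C:9](O)[OH:4]`.

In this step, as in every member of its class, a carbon-oxygen bond forms, a carbon-nitrogen bond breaks, a carbon-oxygen bond breaks and a carbon-nitrogen single bond becomes a double bond; the members are steps that start from one molecule, all from two public data sets and recomputed here. The class takes in which changing bonds share an atom and leaves out all else in a structure; in size the members go up to 10 non-hydrogen atoms.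

Let us read the single starting molecule, which is a carbamic acid. Its acid carbon C9 bears a carbonyl oxygen, a hydroxyl group and the nitrogen N5. N5 bears one hydrogen and the carbon C2. C2 bears a methyl group, one hydrogen and O4, the oxygen of a second hydroxyl group. O4 and C9 share no bond in the reactant.

Between these atoms, C9-O4 forms, N5-C9 breaks and C2-O4 breaks, and C2-N5 rises to a double bond. One molecule gives two. One is ethanimine, in which C2 bears the methyl group and one hydrogen, and N5 bears one hydrogen. The other is carbonic acid, in which C9 bears O4 with its hydrogen in place of N5.

In this class one molecule passes through the saddle point; level, geometries and harmonic frequencies: B3LYP-D3(BJ)/def2-SVP; an ideal gas, 298.15 K, 1 atm; barriers count from the minimum at the reactant end of the path. Three terms lead from the electronic barrier to the free energy of activation: zero-point energy, thermal enthalpy, and minus the temperature times the entropy, each as a change. This step has an electronic barrier of 63.6 kcal/mol; in free energy it stands at 62.1 kcal/mol: a correction of -1.5 kcal/mol. Over 134 counted steps of the class: a median correction of -2.9 kcal/mol, -4.4 kcal/mol to -1.5 kcal/mol for four in five; this step's correction lies at the upper end of that range. For a further step of the class: its electronic barrier less 2.9 kcal/mol, margin 1.5 kcal/mol: enough in at least four of five counted steps. Here: 63.6 kcal/mol less 2.9 kcal/mol leaves 60.7 kcal/mol, against 62.1 kcal/mol computed: 1.4 kcal/mol apart, inside the margin.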